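Which groups sit on the reacting atoms? Read them off the drawing: `C/[N:1]=[N+:4](\C)[N-:9]C.COC(=O)[CH:5]=[CH2:8]>>COC(=O)[C@@H:5]1[N:9](C)[N:4](C)[N:1](C)[CH2:8]1`. As drawn, from left to right, this step is a 1,3-dipolar cycloaddition of an azimine to an alkene. What do you see on the three nitrogens? Each of N1, N4 and N9 carries a methyl group. In the azimine, N1 is joined to N4 by a double bond, N4 is drawn with the positive charge, and N9, its other neighbour, is drawn with the negative charge. And on the alkene? C5 carries the methoxycarbonyl group and one hydrogen, while C8 is a methylene end. Which bonds do you have to draw new? N1-C8 forms, and N9-C5 forms. The product is a five-membered ring made of C5, N9, N4, N1 and C8. What becomes of the two double bonds? N1-N4 drops to a single bond, and C8-C5 drops to a single bond. The product is drawn with no formal charges, and C5 is drawn there as a stereocentre. A solvent model enters by single points alone, on the geometries optimised in the gas phase; the zero of every barrier is the separated molecules; the barriers told here are electronic energies, all at B3LYP-D3(BJ)/def2-SVP. The barrier of this step is 13.5 kcal/mol in the gas phase, 12.9 kcal/mol in a conductor-like polarizable continuum model of toluene; that makes a shift of -0.6 kcal/mol. With 203 steps of this class counted, this change of medium moves the barrier by +2.3 kcal/mol in the median; +1.0 kcal/mol to +3.5 kcal/mol covers eight of ten steps; this step is one of the counted; it lies below that span. When a further step of the class is taken up, the class's rule gives that step's barrier in the conductor-like model of toluene as the one in the gas phase plus 2.3 kcal/mol, the margin being 1.3 kcal/mol (so far does the span reach from its median); the margin is as wide as the shift scatters in the class and says nothing of a model's accuracy; at 1.3 kcal/mol the margin is over half of the median's 2.3 kcal/mol: the rule says which way the barrier shifts rather than how far. On the present step 13.5 kcal/mol plus 2.3 kcal/mol comes out at 15.8 kcal/mol; the barrier computed in the conductor-like model of toluene is 12.9 kcal/mol; the two lie 2.9 kcal/mol apart, outside the margin; with nothing added the gap would be 0.6 kcal/mol: on this step the rule does worse than leaving the barrier as it is. This step's numbers are for its exo transition state.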